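Here is the step: `[Pd:5]<-1([Br:3])([c:1]2c(C)nc3c(c(c(C(NCc4ccc(cc4)C)=O)s3)N)c2C)(<-[CH2:6]=[CH2:4]1)<-[P:2](c1ccccc1)(c1ccccc1)c1ccccc1>>[Pd:5]1<-2(<-[c:1]3([CH2:4][CH2:6]1)c(C)nc1c(c(N)c(C(NCc4ccc(cc4)C)=O)s1)[c]23C)(<-[P:2](c1ccccc1)(c1ccccc1)c1ccccc1)[Br:3]`

Take the starting structure from its far end, the methyl group on a benzene ring. Para to that methyl group, the ring carries a methylene unit, which leads to an amide nitrogen. The amide carbonyl carbon sits on a thiophene ring, and the neighbouring thiophene carbon bears an amino group. The thiophene shares an edge with a pyridine ring. Going round the pyridine from its nitrogen, a carbon with a methyl group comes next, then C1, then a further carbon with a methyl group, and C1 is the atom bonded to Pd5. The step is the shift of an aryl carbon from palladium to a bound alkene. Arrows mark atoms through which ligands lend electrons to the metal, and arrows from neighbouring carbons stand for one side-on hold. Behind both energies and geometries stands OrbMol v2 (a neural network potential). At the start Pd5 bears triphenylphosphine and bromide, and the alkene C6-C4 sits on the same metal. As drawn, C1-C4 forms, Pd5-C4 breaks, Pd5-C1 loosens, C6-C4 drops from a double to a single bond and Pd5-C6 goes from a dative to an ordinary single bond. The end structure keeps the fused rings, the amide and P2, and Pd5 carries a chain of C6 and C4 that ends at C1.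

The drawing leaves some matters open. Which atoms lie opposite each other on Pd5, and was any rearranged form computed? On Pd5, C1 lies opposite Br3 at the start and C6 opposite P2 at the end; forms with the ligands rearranged were left out. Where does the alkene lie at the start, and does the barrier contain a turn of that alkene? The alkene starts in the plane of the other ligands, so no turn from an upright form is in the barrier. How does the metal keep hold of the ring after the carbon has moved?  At the end the ring that moved is held side-on by Pd5, through C1 and a neighbouring carbon, drawn as two arrows.

Now the shape, point by point, with the new bond first. C1-C4 goes from 2.69 Å through 1.95 Å at the saddle to 1.53 Å. Pd5-C1 is 2.03 Å in the first minimum and 2.13 Å in the transition state. Pd5-C4 goes from 2.37 Å through 2.43 Å at the saddle point to 2.72 Å. C6-C4 moves from 1.35 Å in the first minimum to 1.43 Å in the transition structure and to 1.52 Å in the second minimum. The angle C1-Pd5-C6 is 108° in the first minimum and 86° at the transition state. Pd5-C6 goes from 2.08 Å in the transition state to 2.03 Å in the second minimum. OrbMol v2 imitates ωB97M-V/def2-TZVPD; a small network trained at that level on like steps corrected the electronic energies. Pd5-Br3 goes from 2.53 Å through 2.47 Å in the transition structure to 2.44 Å. The scale is gas-phase electronic energy, from the starting minimum, where nothing else is named. The step has a 13.3 kcal/mol barrier in electronic energy. The barrier comes from a single initial conformer. The same profile gives a return barrier of 16.4 kcal/mol in electronic energy. The step ends 3.1 kcal/mol below its start in electronic energy. The correction enters the electronic energy only, and the thermal terms are the potential's own. The step carries 13.9 kcal/mol as the free energy of activation at 298 K and one atmosphere (Grimme's treatment of low modes). In free energy at 298 K the end lies at -3.0 kcal/mol against the start. This is one step of the cycle, from a complex treated as formed.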